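`Cc1ccc(C[CH2:8][C:1](=O)[CH:3]=[N+:9]=[N-:5])cc1`

One bond to make, C8-C3, and two to break, C8-C1 and C3-N9: that is the work in `Cc1ccc(C[CH2:8][C:1](=O)[CH:3]=[N+:9]=[N-:5])cc1>>Cc1ccc(C[CH2:8][CH:3]=[C:1]=O)cc1.[N:9]#[N:5]`. The step drawn here, read from left to right, is a Wolff rearrangement. The starting material `Cc1ccc(C[CH2:8][C:1](=O)[CH:3]=[N+:9]=[N-:5])cc1` is a diazo ketone. Its carbonyl carbon C1 holds the oxygen and has two carbon neighbours, the methylene carbon C8 and C3. C3 carries one hydrogen and the diazo group, in which N9 has the formal plus charge and the end atom N5 the formal minus charge. C8 is joined to a second methylene carbon, which ties the chain to a benzene ring with a methyl group at the para position. C8 passes from C1 to C3, taking that chain with it, and C3 gives up N9. The product `Cc1ccc(C[CH2:8][CH:3]=[C:1]=O)cc1` is a ketene: C1-C3 rises to a double bond, C1 has C3 as its one carbon neighbour, and C3 now holds C8 and its hydrogen. The diazo group leaves as `[N:9]#[N:5]`, with N9-N5 now a triple bond and both formal charges gone. A barrier is counted from the reactant at its lowest located minimum; the geometries are those optimised in the gas phase, and a solvent model enters by single-point energies on them; the level is B3LYP-D3(BJ)/def2-SVP throughout, and the kind of energy is electronic. For this step a barrier of 42.6 kcal/mol in a conductor-like polarizable continuum model of acetonitrile stands beside one of 43.4 kcal/mol in the SMD (solvation model based on density) continuum model of acetonitrile; the shift with the change of model is +0.8 kcal/mol. Across the 110 steps counted in this class, the median of the shifts is +0.6 kcal/mol, and +0.3 kcal/mol to +0.8 kcal/mol is the span of eight in ten; this step, itself counted, lies at the upper edge of that span. Should a further step of the class come up, the barrier in the SMD model of acetonitrile is estimated as the one in the conductor-like model of acetonitrile plus 0.6 kcal/mol; the margin on that is 0.3 kcal/mol, the span's greatest distance from the median; what the margin covers is the shift's spread among the counted steps, not a model's error. This step's barrier by the rule is 42.6 kcal/mol plus 0.6 kcal/mol, which is 43.2 kcal/mol, beside 43.4 kcal/mol computed in the SMD model of acetonitrile; the two lie 0.2 kcal/mol apart, inside the margin; had nothing been added, 0.8 kcal/mol would lie between the two. On the same geometries the more reliable ωB97M-V/def2-TZVP puts this step's gas-phase barrier 10.5 kcal/mol lower than B3LYP-D3(BJ)/def2-SVP does.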